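`C/[C:9](C1OCCO1)=[S+:3]\[O-:8].FC(F)(F)[C:7]#[CH:2]>>C[C@@:9]1(C2OCCO2)[S:3][O:8][CH:2]=[C:7]1C(F)(F)F`

`C/[C:9](c1cccc(Cl)c1)=[S+:3]\[O-:8].FC(F)(F)[C:7]#[CH:2]>>C[C@:9]1(c2cccc(Cl)c2)[S:3][O:8][CH:2]=[C:7]1C(F)(F)F`

Taken from left to right as drawn, the one reaction is a 1,3-dipolar cycloaddition of a sulfine (a thiocarbonyl oxide) to an alkyne and so is the other.

The 1,3-dioxolan-2-yl member and the 3-chlorophenyl member take the same alkyne, with a trifluoromethyl group on C7 and a hydrogen on C2. In both, the left-hand side also holds a sulfine with a methyl group on C9, where C9 is double-bonded to S3, S3 carries O8, S3 has a formal positive charge and O8 a formal negative one. The right-hand side of each reaction is one uncharged molecule with a five-membered ring that runs through C9, S3, O8, C2 and C7. The bonds that the right-hand side has and the left-hand side lacks are C9-C7 and O8-C2. C9-S3 drops to a single bond, and C7-C2 drops from a triple to a double bond. The changed group is the second substituent on C9: a 1,3-dioxolan-2-yl group in the 1,3-dioxolan-2-yl member, a 3-chlorophenyl group in the 3-chlorophenyl member. On each side of each reaction it stands directly on C9, an atom whose bonds change. On the right-hand side C9 is a ring atom with four different neighbours: the methyl group, the changed group, S3 and C7. The 1,3-dioxolan-2-yl group joins C9 through the ring carbon between its two oxygen atoms. The 3-chlorophenyl group joins C9 through a ring carbon two ring bonds from the carbon that bears the chlorine.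

The structures of reactants and products were optimised once, in the gas phase, and both media use them; lower means more negative or less positive, and a lower member is named only where the two differ by more than 1.0 kcal/mol; a reaction energy is, for both members, the difference between the separate, relaxed molecules of the two sides, left-hand side subtracted from right-hand side; only the medium changes; the reaction energies stay electronic and at B3LYP-D3(BJ)/def2-SVP. In the gas phase the 1,3-dioxolan-2-yl member shows a reaction energy of -73.1 kcal/mol, the 3-chlorophenyl member one of -65.1 kcal/mol; the two differ by 8.0 kcal/mol, with the 1,3-dioxolan-2-yl member the lower. Taken in a conductor-like polarizable continuum model of acetonitrile, the reaction energy is -68.4 kcal/mol in the 1,3-dioxolan-2-yl member's case and -61.3 kcal/mol in the 3-chlorophenyl member's; the difference comes to 7.1 kcal/mol, and the lower value belongs to the 1,3-dioxolan-2-yl member. Run the 3-chlorophenyl member's reaction forwards and the 1,3-dioxolan-2-yl member's backwards, on paper: the energy of that exchange is the 3-chlorophenyl member's reaction energy less the 1,3-dioxolan-2-yl member's. From the gas phase to the conductor-like model of acetonitrile, +4.7 kcal/mol is the shift of the 1,3-dioxolan-2-yl member's reaction energy and +3.8 kcal/mol that of the 3-chlorophenyl member's; the difference between the two changes by 0.9 kcal/mol, from +8.0 kcal/mol to +7.1 kcal/mol. For this class the count runs over 566 pairs, which draw on 461 reactions: the median sizes are 4.7 kcal/mol for the shift of a reaction energy and 0.5 kcal/mol for the change of a difference; in eight pairs out of ten the change stays at 1.0 kcal/mol or less; of 435 pairs with a lower member in the gas phase, that member is still the lower in the conductor-like model of acetonitrile in 411, the other one in 1, and the call is too close in 23; this pair was itself counted. For one more pair from the class, no correction is applied: the difference in the gas phase is taken over in the conductor-like model of acetonitrile, and eight times out of ten that misses by 1.0 kcal/mol or less; the ranking is kept in 411 of 435 ranked pairs; one reaction energy alone shifts by 4.7 kcal/mol in the median, at least double the 0.5 kcal/mol of a difference; the counts compare one setting with the other and give no verdict on the continuum model. Held against that rule, this pair's difference changes by 0.9 kcal/mol, within the rule's 1.0 kcal/mol; in the gas phase as in the conductor-like model of acetonitrile, the lower reaction energy belongs to the 1,3-dioxolan-2-yl member.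

How often such an estimate holds was counted on some computed cases of the class; for further cases it may hold less often.

Oxidised sulfur needs a larger basis than def2-SVP. On the same geometries the more reliable ωB97M-V/def2-TZVP gives gas-phase reaction energies of -60.2 kcal/mol for the 1,3-dioxolan-2-yl member and -54.4 kcal/mol for the 3-chlorophenyl member.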